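I start from the bonds that change in `O[CH3:6].N[NH:4][CH:1]=O>>O=[CH:1][CH2:6]O.N[NH2:4]`. C6-C1 and H6-N4 form. C6-H6 and N4-C1 break. So H6 moves from C6 to N4, while C1 moves from N4 to C6. C6 carries the hydroxyl oxygen in `CO` and keeps it. C1 is the carbonyl carbon of `N[NH:4][CH:1]=O` and keeps its oxygen too. N4 stays bonded to the other nitrogen. That leaves `NN` on one side and `O=CCO` on the other.

At the saddle point the reacting atoms form a ring of four atoms: C6, H6, N4 and C1. I take the saddle point and the minima on both sides as optimised at B3LYP-D3(BJ)/def2-SVP in the gas phase. Every other level is a single point on those structures.

So my questions are plain. How high is this saddle point at the level of the geometry? What does M06-2X/def2-TZVP give for it, and what does ωB97M-V/def2-TZVP give? How far does each stand from the level of the geometry?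

What follows is electronic energy at B3LYP-D3(BJ)/def2-SVP in the gas phase wherever nothing else is named, with each barrier counted from the separated molecules. The calculation gives a barrier of 68.0 kcal/mol in electronic energy above the separated molecules at B3LYP-D3(BJ)/def2-SVP in the gas phase. One single point brings a barrier of 72.7 kcal/mol in electronic energy above the separated molecules at M06-2X/def2-TZVP//B3LYP-D3(BJ)/def2-SVP in the gas phase. The other single point brings a barrier of 73.3 kcal/mol in electronic energy above the separated molecules at ωB97M-V/def2-TZVP//B3LYP-D3(BJ)/def2-SVP in the gas phase.

How do the two sides of the step stand at each level? The step as a whole carries a reaction energy in electronic energy between the separate, relaxed molecules of the two sides at B3LYP-D3(BJ)/def2-SVP in the gas phase that comes to 18.3 kcal/mol. The next level yields a reaction energy in electronic energy between the separate, relaxed molecules of the two sides at M06-2X/def2-TZVP//B3LYP-D3(BJ)/def2-SVP in the gas phase that comes to 15.1 kcal/mol. The remaining level yields a reaction energy in electronic energy between the separate, relaxed molecules of the two sides at ωB97M-V/def2-TZVP//B3LYP-D3(BJ)/def2-SVP in the gas phase that comes to 14.2 kcal/mol.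

Now I go back to the saddle point and hold its barriers side by side, one level at a time. Set against B3LYP-D3(BJ)/def2-SVP, M06-2X/def2-TZVP//B3LYP-D3(BJ)/def2-SVP raises the barrier, counted from the separated molecules, by 4.7 kcal/mol, both in electronic energy in the gas phase. I take the remaining level in the same way. Set against B3LYP-D3(BJ)/def2-SVP, ωB97M-V/def2-TZVP//B3LYP-D3(BJ)/def2-SVP raises the barrier, counted from the separated molecules, by 5.3 kcal/mol, both in electronic energy in the gas phase.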